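Around the reacting atoms of `C[C@:1]1(c2cc(F)cc(F)c2)[CH:8]=[CH:2][CH2:4][S:3]1(=O)=O>>C/[C:1](c1cc(F)cc(F)c1)=[CH:8]/[CH:2]=[CH2:4].O=[S:3]=O`, C1 bears a methyl group and a phenyl ring with fluorine at both meta positions, C4 bears two hydrogens, and S3 bears two oxygens, each drawn with a double bond. As drawn, from left to right, this step is a cheletropic loss of sulfur dioxide from a 3-sulfolene to a diene. The reactant `C[C@:1]1(c2cc(F)cc(F)c2)[CH:8]=[CH:2][CH2:4][S:3]1(=O)=O` is a five-membered ring of one sulfur atom and four carbon atoms, and no atom in it carries a formal charge. S3 links C1 and C4 in this ring, and the ring's one double bond, C8-C2, joins the carbons next to those two. Each of C8 and C2 carries one hydrogen, and C1 is drawn as a stereocentre. The product side holds two separate molecules. The first, `[CH2:4]=[CH:2]/[CH:8]=[C:1](/C)c1cc(F)cc(F)c1`, is an open-chain diene whose four chain carbons run C1, C8, C2, C4, with C4 as a methylene end. The second, `O=[S:3]=O`, is sulfur dioxide, made up of S3 and its two oxygens. Two bonds break: C1-S3 and C4-S3. C1-C8 rises to a double bond, C2-C4 rises to a double bond, and C8-C2 drops to a single bond. In the diene, C1 has three neighbours, namely the methyl group, the aryl ring and C8, and its stereocentre is gone. The C1-C8 double bond is drawn with the methyl group trans to C2 and the aryl ring cis to C2. Each reaction energy is taken between the separate, relaxed molecules of the two sides; electronic energies in the gas phase are used throughout; both levels are run on one set of geometries, from B3LYP-D3(BJ)/def2-SVP. From B3LYP/def2-SVP to B3LYP-D3(BJ)/def2-SVP this step's reaction energy goes from -3.9 kcal/mol to 6.4 kcal/mol; that is a shift of +10.3 kcal/mol; the two levels give the reaction energy opposite signs. Among the 493 steps counted for this class, shifts run from +6.3 kcal/mol to +10.1 kcal/mol in eight cases of ten, with a median of +7.6 kcal/mol; among those counted, this step lies over that span. For a further step in this class, the reaction energy at B3LYP-D3(BJ)/def2-SVP is estimated as the one at B3LYP/def2-SVP plus 7.6 kcal/mol, give or take 2.5 kcal/mol (how far the span above reaches from its median); that margin is on the change of level alone. On this step: -3.9 kcal/mol plus 7.6 kcal/mol gives 3.7 kcal/mol, where B3LYP-D3(BJ)/def2-SVP gives 6.4 kcal/mol, 2.7 kcal/mol away, outside the margin. B3LYP-D3(BJ)/def2-SVP puts this step's reaction energy too low: on the same geometries ωB97M-V/def2-TZVP gives +13.7 kcal/mol.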